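What does a first look at `COC/[C:2](=[N:8]\C)[O:6][c:3]1ccccc1>>COC[C:2]([N:8](C)[c:3]1ccccc1)=[O:6]` reveal?

The forecaster pictured an intramolecular attack of the imine nitrogen N8 on the ring carbon C3, with O6 as the leaving group. The step drawn here, read from left to right, is a Chapman rearrangement. In the reactant the phenyl ring stands on O6, N8 carries a methyl group and C2 carries a methoxymethyl group. As drawn, C3-N8 forms and C3-O6 breaks, so the phenyl ring ends up on N8. In the same step O6-C2 rises to a double bond and C2-N8 drops to a single bond.

How costly should that attack be? The forecaster judged it costly because C3 would have to take on a tetrahedral-like shape. It argued that the geometry would force poor overlap between the nitrogen lone pair and the ring. It reasoned that no substituent on the ring would stabilise the negative charge building up there. It judged that the driving force of forming the amide would leave that cost in place.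

How long should the two partial bonds be? The forecaster pictured C3 bound to both O6 and N8 at the transition state. It reasoned that the C2 bridge would hold O6 and N8 close enough to keep both partial bonds from being very long.

And what should the transition state look like? The forecaster concluded that the making and the breaking would stand in balance, and that the transition state would be central.

Now the energies. Energies are given in electronic energy at ωB97M-V/def2-TZVP//B3LYP-D3(BJ)/def2-SVP in the gas phase, unless something else is named, and a barrier is counted from the reactant at its lowest located minimum. The path has a single stage. For the overall change the calculation has a reaction energy of -21.1 kcal/mol in electronic energy between the separate, relaxed molecules of the two sides at ωB97M-V/def2-TZVP//B3LYP-D3(BJ)/def2-SVP in the gas phase. The passage from the reactant to the transition state demands a barrier in electronic energy above the reactant at its lowest located minimum at ωB97M-V/def2-TZVP//B3LYP-D3(BJ)/def2-SVP in the gas phase that comes to 40.0 kcal/mol. The blind forecast of 44.0 kcal/mol for the barrier in electronic energy above the reactant at its lowest located minimum at ωB97M-V/def2-TZVP//B3LYP-D3(BJ)/def2-SVP in the gas phase came out 4.0 kcal/mol too high.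

Next come the two bonds at the ring carbon. The nitrogen side of the path ends with C3-N8 measuring 1.43 Å at the product end of the path, and the transition state has C3-N8 measuring 1.85 Å at the transition state. The forecast of 1.95 Å for C3-N8 came out 0.10 Å too long, which counts as a hit.

The oxygen side starts from C3-O6 measuring 1.38 Å at the reactant end of the path, and the transition state has C3-O6 measuring 1.72 Å at the transition state. The forecast of 1.85 Å for C3-O6 came out 0.13 Å too long, which counts as a hit.

One question remains, the look of the transition state. By bond order is meant the Wiberg bond order in the IAO basis, by charge the IAO charge, at B3LYP-D3(BJ)/def2-SVP. The structure carries C3-N8 with a bond order of 0.50 at the transition state and C3-O6 with a bond order of 0.56. In the bridge stand O6-C2 with a bond order of 1.27 and C2-N8 with a bond order of 1.57. C3-N8 has covered 48% of the way to its product bond order, and C3-O6 has covered 42% of the way to its product bond order. On average the two forming and breaking bonds stand at 45% of their change in bond order, with a synchronicity of 0.94 at the transition state. The blind forecast that the transition state would be central holds: the transition state is central.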